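Look at what sits on the two carbons in the middle of this reaction: `CCO[C@H:4](C)[CH2:1][O:6][CH:9]=[O:3]>>CCO[C:4](C)=[CH2:1].[O:6]=[CH:9][OH:3]`. In the reactant, C4 carries an ethoxy group, a methyl group, the hydrogen H4 and the methylene carbon C1. C1 in turn carries O6, the alkoxy oxygen of a formate ester, and O6 is joined to the formyl carbon C9, which holds its own hydrogen and the carbonyl oxygen O3. The step drawn here, read from left to right, is an ester pyrolysis (syn elimination of an acid from a carboxylic or carbonic ester).

The alcohol part of this ester is a three-carbon chain with the ethoxy group on its middle carbon. C4 is a stereocentre as drawn, with four different groups on it. The ethoxy group and the methyl group stay on C4 from start to finish, and neither has a bond that changes. Six atoms carry the change: H4, C4, C1, O6, C9 and O3. The carbonyl oxygen O3 takes up H4, so the H4-O3 bond forms and the H4-C4 bond breaks. The C1-O6 bond breaks as well, and this parts the formate unit from the carbon chain. C4-C1 rises to a double bond, O6-C9 rises to a double bond, and C9-O3 drops to a single bond. At the saddle point these reacting atoms form a ring of six atoms.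

Two molecules come out of the step. One is `[CH2:1]=[C:4](C)OCC`, an enol ether with a new double bond between C4 and C1: C4 now bears the ethoxy and methyl groups and is no longer a stereocentre, and C1 is a methylene end. The other is formic acid, `[O:6]=[CH:9][OH:3]`, where O3 now bears the former H4 and O6 is the carbonyl oxygen.

On geometries from B3LYP-D3(BJ)/def2-SVP throughout: electronic energies in the gas phase, with barriers from the reactant at its lowest located minimum. 54.3 kcal/mol at B3LYP-D3(BJ)/def2-SVP, 53.2 kcal/mol at B3LYP-D3(BJ)/def2-TZVP: this step's barrier moves by -1.1 kcal/mol between the two. The class's own record, 151 steps computed alike: a median move of -1.1 kcal/mol, eight of ten from -1.7 kcal/mol to 0.0 kcal/mol: this step lies inside that span. What to allow for on a next step of this class computed alike: 1.1 kcal/mol around the barrier at B3LYP-D3(BJ)/def2-SVP with the class's median added, as in eight of ten or more of these steps. For this step too the sum came within the allowance: 53.2 kcal/mol, 0.0 kcal/mol from its barrier at B3LYP-D3(BJ)/def2-TZVP; taken as it is, the barrier at B3LYP-D3(BJ)/def2-SVP misses that at B3LYP-D3(BJ)/def2-TZVP by 1.1 kcal/mol; this step is one of the 151 steps counted.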